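`CC1(C)C[C@@H:1]2[CH:2]=[N:4][C@H:3]1[N:9]=[N:6]2>>CC1(C)C[CH:1]=[CH:2][N:4]=[CH:3]1.[N:6]#[N:9]`

`CC(=O)N(C)[C@]1(C)C[C@@H:1]2[CH:2]=[N:4][C@H:3]1[N:9]=[N:6]2>>CC(=O)N(C)[C@]1(C)C[CH:1]=[CH:2][N:4]=[CH:3]1.[N:6]#[N:9]`

As drawn, from left to right, either reaction is a retro-Diels-Alder loss of dinitrogen from the bridged adduct of an azine and an alkene or allene.

The single change between the two structures lies on one quaternary ring carbon, which carries two methyl groups in the methyl member and, in the acetyl(methyl)amino member, one methyl group and one acetyl(methyl)amino group attached through its nitrogen. Each reactant is a bicyclic adduct with bridgehead carbons C1 and C3, joined by three bridges of two atoms each: the imine unit of C2 and N4, the azo unit of N6 and N9, and a carbon bridge of a methylene group and the quaternary carbon. The quaternary carbon is bonded directly to C3, and the methylene group to C1. The changed group thus sits next to a reacting atom, one bond away from C3, on a carbon that itself keeps all its bonds. Both members change the same bonds: C1-N6 and N9-C3 break. N6 and N9 end up as dinitrogen, with a triple bond between them. C1-C2 rises to a double bond, N4-C2 drops to a single bond, and C3-N4 rises to a double bond. The other product of each member is a six-membered ring of C1, C2, N4, C3, the quaternary carbon and the methylene group, with the substituents of the quaternary carbon in place.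

The barriers are given in electronic energy, all of them at B3LYP-D3(BJ)/def2-SVP; no structure is optimised anew in the solvent model: the geometries are the gas-phase ones; which barrier is the lower is said only for gaps over 1.0 kcal/mol; the zero of both barriers is the reactant at its lowest located minimum.

In the gas phase the calculation gives 7.5 kcal/mol for the methyl member and 9.0 kcal/mol for the acetyl(methyl)amino member: the two lie 1.5 kcal/mol apart, and the methyl member has the lower barrier.

In a conductor-like polarizable continuum model of acetonitrile the barrier is 9.4 kcal/mol for the methyl member and 10.9 kcal/mol for the acetyl(methyl)amino member, a gap of 1.5 kcal/mol with the methyl member as the lower.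

The barriers move by +1.9 kcal/mol for the methyl member and by +1.9 kcal/mol for the acetyl(methyl)amino member between the gas phase and the conductor-like model of acetonitrile; the gap, the acetyl(methyl)amino member's barrier less the methyl member's, stays at +1.5 kcal/mol: unchanged to the tenth.

Across 416 counted pairs of 385 reactions in this class, a gap moves by 0.1 kcal/mol in the median where a barrier moves by 1.7 kcal/mol (sizes alone), and by 0.3 kcal/mol or less in eight pairs of ten; of the 71 pairs with a called gap in the gas phase the order is the same in the conductor-like model of acetonitrile for 44, the other way round for none and too close to call for 27; this pair is one of those counted.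

If a further pair of this class is in question, what the gap is in the gas phase serves as the estimate in the conductor-like model of acetonitrile, and eight of ten stay within 0.3 kcal/mol of that; a barrier by itself moves by 1.7 kcal/mol in the median, at least twice as far as a gap (0.1 kcal/mol); what is counted is what the change of medium does to a pair's gap, not the error of the continuum model.

The gap of this pair moves by 0.0 kcal/mol, which lies within the 0.3 kcal/mol that covers eight cases of ten; and the order stands: the lower barrier is the methyl member's in the gas phase and in the conductor-like model of acetonitrile.

How often such an estimate holds was counted on some computed cases of the class; for further cases it may hold less often.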